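As drawn, `C(/[CH:4]=[CH:2]/C)(=O)OCCCCCC.C1[CH:6]=[CH:5][CH:3]=[CH:7]1.S=C(Nc1cc(C(F)(F)F)cc(c1)C(F)(F)F)Nc1cc(cc(C(F)(F)F)c1)C(F)(F)F>>[C@@H:7]12[CH:3]=[CH:5][C@@H:6]([C@H:4](C(OCCCCCC)=O)[C@H:2]1C)C2.N(c1cc(C(F)(F)F)cc(c1)C(F)(F)F)C(Nc1cc(C(F)(F)F)cc(c1)C(F)(F)F)=S` places an ester group on C4 and a methyl group on C2 of the substrate's double bond. The carbonyl carbon of that ester group is bonded directly to C4, and its single-bonded oxygen carries a hexyl chain. In the cyclopentadiene, C7 and C6 are the outer carbons of the diene, C3 and C5 are its inner carbons, and a methylene group links C7 to C6. The diaryl thiourea has two aryl rings, each with two trifluoromethyl groups, and it stands unchanged on both sides of the arrow. The drawing shows a Diels-Alder reaction of an unsaturated carbonyl compound with a thiourea beside it.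

Two bonds must form, C2-C7 and C4-C6. In the product C2-C4, C7-C3 and C5-C6 are single bonds, and C3-C5 is a double bond.

The forecaster was given the drawings, the bonds that change, the method and the questions, but no number. The forecaster reasoned that the diaryl thiourea would pull electron density out of the alkene through its two nitrogen-hydrogen groups at the carbonyl oxygen. The forecaster judged C2 to be the electrophilic end of the alkene, and it expected C2-C7 to be the shorter forming bond at the transition state. The forecaster argued that the methyl group on C2 would temper this imbalance by donating into the alkene and hindering that carbon. For the barrier, the forecaster reasoned that the methyl group would raise it and that the thiourea would lower it by a similar amount. The forecaster also reasoned that counting from bound partners would push the value upward. The neural network potential OrbMol v2 supplied both energies and geometries. The potential imitates ωB97M-V/def2-TZVPD. Geometries and energies both carry a correction from a small network trained on related steps at the potential's target DFT level.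

How long are the two forming bonds at the transition state? C2-C7 at the transition state, 2.06 Å, is shorter than C4-C6, 2.39 Å. For the bond at the methyl-bearing carbon, the blind guess of 2.12 Å for C2-C7 at the saddle point was 0.06 Å too long. The guess of 2.41 Å for C4-C6 came out 0.02 Å too long. For comparison, the same two bonds appear as C2-C7 at 1.56 Å at the product end of the path and C4-C6 at 1.58 Å at the product end of the path.

What of the bonding in this structure? The bond orders are of Wiberg's kind, from GFN2-xTB. The two new contacts appear as C2-C7 with a bond order of 0.41 in the transition structure and C4-C6 with a bond order of 0.23. The former alkene unit shows C2-C4 with a bond order of 1.42. The diene frame shows C7-C3 with a bond order of 1.41, C3-C5 with a bond order of 1.39 and C5-C6 with a bond order of 1.52.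

How high is the step? Gas-phase electronic energy is meant, measured from the minimum at the start of the path; in that minimum the molecules lie together as one complex. The calculation yields an activation barrier of 18.9 kcal/mol. The blind guess of 19.0 kcal/mol for the barrier was 0.1 kcal/mol too high. For the step as a whole, the balance is a reaction energy that comes to -22.0 kcal/mol, from start to end of the path, with the products together as one complex. The barrier starts from a single conformer and arrangement of the partners, and a lower one may exist. A hydrogen bond that is not drawn joins a hydrogen on nitrogen of the diaryl thiourea to a carbonyl oxygen at all three points. Not drawn is a hydrogen bond at the saddle point and at the end, from another hydrogen on nitrogen of the diaryl thiourea to a carbonyl oxygen. The carbonyl group on the alkene lies away from the diene (exo), and the other approach is not told here.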